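`N[C:6](=O)[CH3:1].[H]/N=[N:2]/[H]`

The ring of four atoms in which the bonds of this step change is made up of C1, C6, N2 and H2. The reaction as drawn is `N[C:6](=O)[CH3:1].[H]/N=[N:2]/[H]>>[CH4:1].[H]/N=[N:2]/[C:6](N)=O`. On the left stand two molecules. In `[CH3:1][C:6](N)=O` the carbonyl carbon C6 carries an oxygen, an amino group and the methyl carbon C1. In `[H]/N=[N:2]/[H]` two nitrogens are joined by a double bond and each carries one hydrogen; N2 is one of these nitrogens and H2 is its hydrogen. On the right stand `C` and `[H]/N=N/C(N)=O`.

Read off the two sides, four bonds change. The methyl carbon takes up H2: C1-H2 forms. The carbonyl carbon takes up the nitrogen: C6-N2 forms. On the nitrogen, N2-H2 breaks. Between the two carbons, C1-C6 breaks. Each of the heavy atoms in the ring thus exchanges one partner for another: C1 trades C6 for H2, and N2 trades H2 for C6. The amino group and the oxygen stay on C6 on both sides as drawn, and the double bond between the nitrogens stands on both sides too, with the other hydrogen still in its place.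

Three things are open, and the drawings settle none of them. How high is the saddle point between the two sides? Where along the path does the transition state lie? And do the four bonds change together or one after the other?

In what follows, energies are given in electronic energy at B3LYP-D3(BJ)/def2-SVP in the gas phase, unless something else is named, and a barrier is counted from the complex of the two partners. In the same way, charges are IAO charges and bond orders are Wiberg bond orders in the IAO basis.

The first place to stop on the way from the reactant end is the transition state. The transition state lies at 30% of the stretch of the path in which the bonds change, and judged by how far the bond changes have come, the transition state is central. For this saddle point the calculation gives a barrier of 86.6 kcal/mol in electronic energy above the complex of the two partners at B3LYP-D3(BJ)/def2-SVP in the gas phase. Beside it stands a barrier of 94.8 kcal/mol in electronic energy above the complex of the two partners at ωB97M-V/def2-TZVP//B3LYP-D3(BJ)/def2-SVP in the gas phase.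

Look at the ring there, at its two bonds to H2 and its two bonds to C6. At 30% of the stretch of the path in which the bonds change the electronic energy at B3LYP-D3(BJ)/def2-SVP in the gas phase is 86.6 kcal/mol above the complex of the two partners, with C1-H2 at 1.35 Å (bond order 0.37), C6-N2 at 2.36 Å (0.19), N2-H2 at 1.58 Å (0.20), C1-C6 at 2.02 Å (0.33). Of the two bonds at C6, which has come further? C1-C6 is further along than C6-N2 at the transition state. And of the two bonds at H2? At the transition state, C1-H2 is less advanced than N2-H2.

Past the saddle point, look at H2 again and at the contact between C6 and N2. At 51% of the stretch of the path in which the bonds change the electronic energy at B3LYP-D3(BJ)/def2-SVP in the gas phase is 61.6 kcal/mol above the complex of the two partners, with C1-H2 at 1.08 Å (bond order 0.82), C6-N2 at 2.23 Å (0.45), N2-H2 at 1.90 Å (0.03), C1-C6 at 2.31 Å (0.07). Then C6-N2 is the bond to read once more. At 99% of that stretch the energy is 13.2 kcal/mol, with C1-H2 at 1.09 Å (bond order 0.95), C6-N2 at 1.67 Å (0.78), N2-H2 at 2.08 Å (0.02), C1-C6 at 2.81 Å (0.01). The point at 99% of that stretch is not the path's end: its energy stands 11.5 kcal/mol above the minimum at the product end of the path. The step has a reaction energy in electronic energy between the minima at the two ends of the path at B3LYP-D3(BJ)/def2-SVP in the gas phase that comes to 1.7 kcal/mol.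

What remains is the sequence: do the bonds change together or one after the other? Along the path the bonds change in one stage. Now the bond between the two carbons, beside the new bond C6-N2. C1-C6 reaches half of its change at 25% of the stretch of the path in which the bonds change, and C6-N2 reaches half of its change at 53% of that stretch. For the two bonds that break, set against that new bond, the calculation is plain: along the path C6-N2 lags behind C1-C6, and along the path C6-N2 lags behind N2-H2.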